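In `C=C[C:1]#[N+:3][O-:8].c1coc([CH:4]=[O:6])n1>>C=C[C:1]1=[N:3][O:8][C@@H:4](c2ncco2)[O:6]1`, the bonds that have to be made are C1-O6 and O8-C4. As drawn, from left to right, this step is a 1,3-dipolar cycloaddition of a nitrile oxide to a carbonyl group.

Which atoms does each molecule bring? The nitrile oxide `C=C[C:1]#[N+:3][O-:8]` brings the chain C1, N3, O8. C1 is triply bonded to N3, N3 carries a positive formal charge, and O8, bonded to N3 alone, carries a negative one. The aldehyde `[O:6]=[CH:4]c1ncco1` brings C4 and O6, joined by a double bond.

What else sits at these atoms? C1 bears a vinyl group. C4 bears one hydrogen and an oxazole ring, attached through the ring carbon that stands between the ring oxygen and the ring nitrogen. N3, O8 and O6 carry no further group.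

Which ends meet? The two ends of the chain each find a partner in the aldehyde: C1 bonds to O6, and O8 bonds to C4. Both new bonds join a carbon to an oxygen. C1 and C4 stay unbonded, as do O6 and O8.

What becomes of the bonds already present? None is lost as drawn. C1-N3, a triple bond in the nitrile oxide, is a double bond in the product, and O6-C4 drops to a single bond.

What is new in the product? `C=C[C:1]1=[N:3][O:8][C@@H:4](c2ncco2)[O:6]1` holds a five-membered ring of C1, N3, O8, C4 and O6, and it has no formal charges. C1 now bears the vinyl group, N3 and O6. C4 is a stereocentre bearing hydrogen, the oxazole ring, O6 and O8.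

Geometries from B3LYP-D3(BJ)/def2-SVP; on them electronic energies in the gas phase, barriers from the separated molecules. At B3LYP-D3(BJ)/def2-SVP this step's barrier is 7.8 kcal/mol, at B3LYP-D3(BJ)/def2-TZVP 10.8 kcal/mol: a move by +3.0 kcal/mol. Eight of ten of the 47 steps of its class computed alike show a move between +1.5 kcal/mol and +3.6 kcal/mol, with a median of +2.7 kcal/mol: this step lies inside that span. A next step of this class computed alike: its barrier at B3LYP-D3(BJ)/def2-SVP plus the class's median, give or take 1.2 kcal/mol, is what to expect at B3LYP-D3(BJ)/def2-TZVP: it held in eight of ten or more of these steps. On this step itself 7.8 kcal/mol with the median added gives 10.5 kcal/mol, 0.3 kcal/mol from the 10.8 kcal/mol at B3LYP-D3(BJ)/def2-TZVP: within that allowance; taken as it is, the barrier at B3LYP-D3(BJ)/def2-SVP misses that at B3LYP-D3(BJ)/def2-TZVP by 3.0 kcal/mol; this step is itself among the 47 steps counted.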